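The drawing `C1CC(/[CH:1]=[CH:2]/[CH2:7][N:3]=[N+:4]=[N-:8])C1>>C1CC([C@H:1]([N:8]=[N+:4]=[N-:3])[CH:2]=[CH2:7])C1` puts a cyclobutyl ring and one hydrogen on C1, and a trans double bond joins C1 to C2, which carries one hydrogen of its own. C7 is a methylene group on C2, and it holds the azide chain through N3. N4 is the middle nitrogen of that chain, with the formal positive charge, and N8 is its outer nitrogen, with the formal negative charge.

The step drawn here, read from left to right, is a [3,3]-sigmatropic shift of an allylic azide (Winstein rearrangement).

The new bond N8-C1 forms at the alkene carbon that bears the cyclobutyl ring, and N3-C7 breaks at the methylene group. C2-C1 drops to a single bond, and C7-C2 rises to a double bond. In the product `[CH2:7]=[CH:2][C@@H:1]([N:8]=[N+:4]=[N-:3])C1CCC1`, C1 is a stereocentre, drawn as one configuration, and bears the azide through N8. C7 is now the methylene end of a vinyl group, and N3 is now the outer nitrogen of the azide, with the formal negative charge.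

In this class one molecule passes through the saddle point; its barriers here are measured from the reactant at its lowest located minimum, at B3LYP-D3(BJ)/def2-SVP, gas phase, on that level's own geometries and harmonic frequencies. At absolute zero the vibrations still hold energy, the zero-point energy; its change up to the saddle point corrects the electronic barrier. This step has an electronic barrier of 23.4 kcal/mol; with zero-point energy it stands at 22.2 kcal/mol: a correction of -1.2 kcal/mol. Counted over 71 of the class's steps, the correction has a median of -1.4 kcal/mol; the middle four fifths reach from -1.6 kcal/mol to -1.1 kcal/mol; the step told here lies inside that range. A margin of 0.3 kcal/mol around the electronic barrier less 1.4 kcal/mol took in at least four in five of these steps: keep it for a further step. What the median correction gives here, 22.0 kcal/mol, misses the computed 22.2 kcal/mol by 0.2 kcal/mol: inside the margin.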